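Reactant end of the path: two partners, each with its bonds as drawn on the left. The whole step, with labels on the reacting atoms, is `[CH2:4]=[N+:3]=[N-:6].COC[C:5](C(C)(C)C)=[S:2]>>COC[C@:5]1(C(C)(C)C)[N:6]=[N:3][CH2:4][S:2]1`. The step drawn here, read from left to right, is a 1,3-dipolar cycloaddition of a diazo compound to a thiocarbonyl group.

Take the diazo compound, `[CH2:4]=[N+:3]=[N-:6]`. C4 is the methylene end and carries the two hydrogens, N3 in the middle has the formal plus charge, and N6 at the terminus has the formal minus charge. The thiocarbonyl compound, `COC[C:5](C(C)(C)C)=[S:2]`, has S2 doubly bonded to C5, and C5 also bears a tert-butyl group and a methoxymethyl group. On the right stands `COC[C@:5]1(C(C)(C)C)[N:6]=[N:3][CH2:4][S:2]1`, a ring of five atoms that reads C5, N6, N3, C4, S2 and back to C5. C5 keeps both its groups and is now a stereocentre. N3 and N6 sit side by side in the ring, joined by a double bond as drawn, and C4 stands between N3 and S2.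

Reading the two sides against each other, two bonds form: C4-S2 joins the methylene end to sulfur, and N6-C5 joins the terminal nitrogen to the thiocarbonyl carbon. C4-N3 drops to a single bond, and so does S2-C5. S2 goes from one neighbour to two. The things to watch along the path are the distances C4-S2 and N6-C5, their bond orders, and the energy at each stop.

Conventions for these notes: what follows is electronic energy at B3LYP-D3(BJ)/def2-SVP in the gas phase, with each barrier counted from the complex of the two partners, wherever nothing else is named. Also, by bond order is meant the Wiberg bond order in the IAO basis.

Look at the pair C4 and S2 and the pair N6 and C5 on the climb. At 26% of the stretch of the path in which the bonds change, the electronic energy at B3LYP-D3(BJ)/def2-SVP in the gas phase is 5.0 kcal/mol above the complex of the two partners, with C4-S2 at 2.61 Å (bond order 0.19), N6-C5 at 2.45 Å (0.17).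

How high does the path go? The calculation finds a barrier that comes to 6.3 kcal/mol in electronic energy above the complex of the two partners at B3LYP-D3(BJ)/def2-SVP in the gas phase. Right beside it stands a barrier that comes to 7.7 kcal/mol in electronic energy above the complex of the two partners at ωB97M-V/def2-TZVP//B3LYP-D3(BJ)/def2-SVP in the gas phase.

Where does the transition state lie? Early or late is judged here by the bond orders: on average the two forming bonds have come 30% of their way at the transition state (early under 40%, late over 60%), which makes it early; the place on the way, in per cent of the stretch, is a second measure. On the second measure, 39% of the stretch of the path in which the bonds change lies before the transition state. Along the path the bonds change in one stage.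

Now the pair C4 and S2 again, and the pair N6 and C5, on the product side of the transition state. At 48% of the stretch of the path in which the bonds change, the electronic energy at B3LYP-D3(BJ)/def2-SVP in the gas phase is 5.4 kcal/mol above the complex of the two partners, with C4-S2 at 2.35 Å (bond order 0.46), N6-C5 at 2.21 Å (0.39). The path goes on beyond the point at 48% of that stretch: the energy there is still 30.3 kcal/mol above the minimum at the product end of the path. For the step as a whole the calculation gives a reaction energy that comes to -24.9 kcal/mol in electronic energy between the minima at the two ends of the path at B3LYP-D3(BJ)/def2-SVP in the gas phase.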